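`C/[N:3]=[C:7](\c1ccc(-c2cccnc2)cc1)[N:6]=[N+:8]=[N-:4]`

Reading the drawing as a bench chemist, the groups come first: a methyl group sits on N3, and C7 next door carries a benzene ring with a pyridine ring at its para position: `C/[N:3]=[C:7](\c1ccc(-c2cccnc2)cc1)[N:6]=[N+:8]=[N-:4]>>C[n:3]1[c:7](-c2ccc(-c3cccnc3)cc2)[n:6][n:8][n:4]1`.

The step drawn here, read from left to right, is an azide-tetrazole ring closure.

On the left stands an open-chain molecule. N3 is double-bonded to C7, and C7 also holds N6, the inner end of a chain of three nitrogens, N6, N8 and N4. As drawn, N8 has a formal plus charge and N4, the free end of that chain, has a formal minus charge. The pyridine ring is joined to the benzene ring through the carbon meta to its ring nitrogen.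

On the right stands a molecule with no formal charges, and its new heterocycle is a five-membered ring of four nitrogens and one carbon. The atoms of that ring run N3, C7, N6, N8, N4, with the methyl group on N3 and the benzene ring on C7. The new bond is N3-N4: it joins the free end of the nitrogen chain to the methyl-bearing nitrogen and closes the ring. Reactant and product are isomers, and no bond is gone outright. Written with alternating single and double bonds, the ring has a changed pattern: N3-C7 and N6-N8 each drop to a single bond, and C7-N6 rises to a double bond.

All energies are electronic energies in the gas phase; by reaction energy is meant the difference between the reactant and the product, each at its lowest located minimum; both levels are run on one set of geometries, from B3LYP-D3(BJ)/def2-SVP. This step's reaction energy reads -20.8 kcal/mol at M06-2X/def2-TZVP and -23.4 kcal/mol at ωB97M-V/def2-TZVP: a shift of -2.6 kcal/mol. For this class (401 counted steps), the median shift is -2.4 kcal/mol and eight of ten fall between -2.9 kcal/mol and -2.2 kcal/mol; among those counted, this step lies inside that span. Given a further step of the class, the class's rule gives that step's reaction energy at ωB97M-V/def2-TZVP as the one at M06-2X/def2-TZVP less 2.4 kcal/mol, usually to within 0.5 kcal/mol (how far that span reaches from its median); it is the shift's spread that the margin measures: how near either level comes to the true value is another matter. Worked on this step, -20.8 kcal/mol less 2.4 kcal/mol makes -23.2 kcal/mol, against -23.4 kcal/mol at ωB97M-V/def2-TZVP; the two values lie 0.2 kcal/mol apart, inside the margin.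

How often such an estimate holds was counted on some computed cases of the class; for further cases it may hold less often.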